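On the whiteboard we have `C[C:4](=[O:5])[CH2:9][N+:2]#[C-:6]>>C[C:4]([O:5][C:6]#[N:2])=[CH2:9]`. Of the new bond from the carbonyl oxygen to the terminal isocyanide carbon and the old bond from the methylene carbon to the isocyanide nitrogen, which has come furthest at the transition state?

As drawn, the reactant is a methyl ketone whose methylene group holds an isocyanide group through nitrogen, and the product is an enol ether of a cyano group with a terminal methylene. O5-C6 forms and C9-N2 breaks.

Bond by bond, the Wiberg order (IAO basis, at B3LYP-D3(BJ)/def2-SVP) at the reactant end of the path, then at the transition state, then at the product end: O5-C6 0.00, 0.99, 1.16; C9-N2 1.02, 0.58, 0.02; C4-O5 1.92, 1.24, 0.92; C4-C9 0.93, 1.36, 1.89.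

The oxygen of the ketone and the terminal carbon of the isocyanide have no bond between them in the drawn reactant, and in the calculation among the bonds that form or break the one furthest along at the transition state is O5-C6, which forms, at 85% of its change in bond order; the one least far along is C9-N2, which breaks, at 44%. C9-N2 is the link from the methylene carbon to the nitrogen. In the mode that belongs to the single imaginary frequency of 684i cm-1 at the transition state, C9-N2 has the largest share of the stretching of the two forming and breaking bonds: 89%.

In e, and once more in the order reactant end of the path, transition state, product end, the labelled atoms bear these IAO charges, at B3LYP-D3(BJ)/def2-SVP: C6 -0.07, 0.03, 0.30; O5 -0.36, -0.21, -0.26; C4 0.39, 0.31, 0.22; C9 -0.20, -0.32, -0.35; N2 -0.11, -0.26, -0.29.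

N2 is the isocyanide nitrogen, drawn with a formal positive charge in the reactant and as the nitrogen of the cyano group in the product, and we see that the largest shift toward negative charge among the labelled atoms on the way to the transition state is N2's: 0.15 e. O5 is the carbonyl oxygen, with C4 as its one neighbour in the drawn reactant and C6 as a second neighbour in the drawn product; here the largest shift toward positive charge among the labelled atoms on the way to the transition state is O5's: 0.15 e. Added up over the changing bonds that end at one atom, the Wiberg orders at the reactant end of the path, at the transition state and at the product end come to: O5 (O5-C6 and C4-O5): 1.92, 2.23, 2.08, highest at the transition state.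

For this transfer of the two-atom group from the methylene carbon to the oxygen, the computed path has a 70.4 kcal/mol barrier in electronic energy above the minimum at the reactant end of the path at ωB97M-V/def2-TZVP//B3LYP-D3(BJ)/def2-SVP in the gas phase.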